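At the reactant end of the path, before any bond has started to change, there are two separate molecules. The reaction as drawn is `C[c:2]1[cH:5][cH:4]c(=O)o[cH:1]1.c1csc([C:8]#[CH:3])c1>>C[C:2]1=[CH:5][C@@H:4]2C(=O)O[C@H:1]1[CH:3]=[C:8]2c1cccs1`. The step drawn here, read from left to right, is a Diels-Alder reaction of a 2-pyrone with an alkyne.

What are the two molecules? The pyrone `C[c:2]1[cH:5][cH:4]c(=O)o[cH:1]1` is a six-membered ring of five carbons and one oxygen. The ring oxygen is joined on one side to C1 and on the other to the carbonyl carbon, which carries an exocyclic oxygen and is joined in turn to C4. The ring runs on from C4 through C5 and C2 back to C1. The alkyne `[CH:3]#[C:8]c1cccs1` is a carbon-carbon triple bond, C8-C3, attached to a thiophene ring through C8.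

Which new bonds join them? Two bonds form: C4-C8 and C1-C3. Each joins a ring carbon of the pyrone to a carbon of the alkyne. C1 and C4 are the two ring carbons that stand next to the lactone unit, one on its oxygen side and one on its carbonyl side. No bond is drawn as breaking in this step.

What happens to the bonds already there? Written with alternating bonds, the pyrone has double bonds at C2-C1 and C4-C5 and a single bond at C5-C2. C2-C1 drops to a single bond. C4-C5 drops to a single bond. C5-C2 rises to a double bond. C8-C3 goes from a triple bond to a double bond.

What does the product look like? In `C[C:2]1=[CH:5][C@@H:4]2C(=O)O[C@H:1]1[CH:3]=[C:8]2c1cccs1` a new six-membered carbocycle runs through C1, C2, C5, C4, C8 and C3. It holds two double bonds, C5-C2 and C8-C3. The lactone unit stays in place as a bridge from C4 to C1, and the molecule is bicyclic.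

What stands at the reacting atoms? C1 bears a hydrogen and the ring oxygen, and its neighbour C2 bears the methyl group. C4 bears a hydrogen and the carbonyl carbon, and its neighbour C5 bears a hydrogen. On the alkyne, C8 bears the thiophene ring, attached through the ring carbon next to sulfur, and C3 bears a hydrogen.

A bond's progress is the share made of its change in Wiberg bond order from end to end of the path; the energies, electronic, in the gas phase, at B3LYP-D3(BJ)/def2-SVP, count from the complex of the two partners. 26.0 kcal/mol is the barrier, -29.2 kcal/mol the reaction energy. At the saddle point C4-C8 measures 2.93 Å (bond order 0.13) and C1-C3 measures 1.90 Å (bond order 0.52).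

32%: so far, on the mean, the two forming bonds have come at the saddle point; over 157 steps of the class, computed alike, the median is 33%, and the middle eight tenths run from 31% to 35%: this step lies at the lower edge of that span, within a point of its end. Up to a reaction energy of -31.9 kcal/mol, their median, these steps make up the more downhill half, with saddle points at a median of 32%; the other half at 34%: in this class the bonds have come less far at the saddle points of the more downhill steps; this step is of the less downhill half. Beside two other classes computed alike, from the most downhill on, each with its median reaction energy and the median of how far the bonds have come at its saddle points: a 1,3-dipolar cycloaddition of an azimine to an alkyne, 359 steps: -50.3 kcal/mol, 30%; this step's class, 157 steps: -31.9 kcal/mol, 33%; a loss of dinitrogen from a diazirine to a carbene, 54 steps: +2.2 kcal/mol, 37%. Within 2 points of the median of this step's class: there lie eight of ten or more of its steps, and so much a next step of the class has to allow for; less far the more downhill that next step is. At the more reliable ωB97M-V/def2-TZVP the median reaction energy for the loss of dinitrogen from a diazirine to a carbene would be about -3 kcal/mol in place of +2.2 kcal/mol, so over half of the steps counted for it are downhill, not uphill.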